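`C[CH:7]=[C:5]=O.COc1ccccc1[CH:6]=[O:1]>>COc1ccccc1[C@@H:6]1[C@@H:7](C)[C:5](=O)[O:1]1`

`C[CH:7]=[C:5]=O.Fc1cc(F)cc([CH:6]=[O:1])c1>>C[C@H:7]1[C:5](=O)[O:1][C@@H:6]1c1cc(F)cc(F)c1`

The pair shown is made of two reactions of a single class: from left to right as drawn, a [2+2] cycloaddition of a ketene with a carbonyl compound to a beta-lactone each time.

The single change between the two structures is the aromatic group on C6: a 2-methoxyphenyl group in the 2-methoxyphenyl member, a 3,5-difluorophenyl group in the 3,5-difluorophenyl member. On the left-hand side of each reaction stand two separate molecules. One is the ketene, the same in both members, with a methyl group on C7, a double bond from C7 to C5 and a double bond from C5 to its oxygen. The other is an aromatic aldehyde, with a double bond between C6 and O1 and a hydrogen on C6. On the right-hand side stands one molecule, a beta-lactone with a four-membered ring. That ring runs through C5, C7, C6 and O1. In both members, C7-C6 forms and C5-O1 forms. C7-C5 drops to a single bond, and C6-O1 drops to a single bond. The changed group sits directly on C6, one of the atoms whose bonds change, on each side of each reaction. The methoxy group stands further off, on the ring carbon next to the one bonded to C6. The two fluorine atoms stand on ring carbons two bonds from that one.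

The reaction energies compared are electronic ones, from the single level B3LYP-D3(BJ)/def2-SVP; which member has the lower, that is the more negative, reaction energy is said only for differences above 1.0 kcal/mol; the same structures, those optimised in the gas phase, are used in both media; for both members the reaction energy is taken between the separate, relaxed molecules of the two sides, right-hand side less left-hand side.

The 2-methoxyphenyl member's reaction energy in the gas phase amounts to -31.7 kcal/mol, the 3,5-difluorophenyl member's to -30.4 kcal/mol; the two differ by 1.3 kcal/mol, with the 2-methoxyphenyl member the lower.

For the reaction energy in a conductor-like polarizable continuum model of toluene the calculation returns -31.5 kcal/mol for the 2-methoxyphenyl member and -30.9 kcal/mol for the 3,5-difluorophenyl member; with a difference of 0.6 kcal/mol no lower member is named.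

Subtracting the 2-methoxyphenyl member's reaction energy from the 3,5-difluorophenyl member's gives the energy of a formal exchange: the 3,5-difluorophenyl member's reaction forwards, the 2-methoxyphenyl member's backwards.

The step from the gas phase to the conductor-like model of toluene changes the reaction energy of the 2-methoxyphenyl member by +0.2 kcal/mol and that of the 3,5-difluorophenyl member by -0.5 kcal/mol; with its sign, the difference is +1.3 kcal/mol before and +0.6 kcal/mol after the change, 0.7 kcal/mol apart.

From 357 reactions of this class 461 pairs were formed and counted: a reaction energy shifts by 0.2 kcal/mol in the median, a difference by 0.2 kcal/mol (sizes only); eight in ten differences change by 0.4 kcal/mol at most; of 393 pairs with a lower member in the gas phase, that member is still the lower in the conductor-like model of toluene in 387, the other one in none, and the call is too close in 6; this pair was itself counted.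

Looking ahead to the next pair of this class, take the difference in the conductor-like model of toluene to be its value in the gas phase: within 0.4 kcal/mol of that value eight times out of ten; the lower member stays the lower in 387 of 393 pairs that can be ranked; here the difference is no steadier than a single reaction energy, whose median shift is 0.2 kcal/mol against 0.2 kcal/mol; whether the continuum model is right in itself, these counts do not say.

For this pair the rule is off by 0.7 kcal/mol, a miss outside the 0.4 kcal/mol that covers eight pairs in ten; in the gas phase the lower reaction energy belongs to the 2-methoxyphenyl member; in the conductor-like model of toluene the call is too close.

How often such an estimate holds was counted on some computed cases of the class; for further cases it may hold less often.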